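What is the barrier of this step, when one saddle point can be quoted with several numbers?

Let us start with the drawing: `C[C@@H:2]([CH3:4])[Se@@:8](c1ccc(C(F)(F)F)cc1)=[O:5]>>C[CH:2]=[CH2:4].FC(F)(F)c1ccc([Se:8][OH:5])cc1`. C2 carries a methyl group and is bonded to Se8. Next to it stands C4, a methyl carbon that holds H4. Se8 bears O5 and an aryl ring with a trifluoromethyl group. Reading the two sides against each other, H4-O5 forms, H4-C4 and C2-Se8 break, C4-C2 rises to a double bond, and Se8-O5 drops to a single bond.

As drawn, from left to right, this step is a selenoxide syn elimination.

From these structures one would expect the hydrogen to move to O5 in one concerted cyclic shift, with no charged intermediate on the way. The forecaster thought that the bent path of the hydrogen should cost some energy, and that the absence of a charged intermediate should pay some of it back. For the whole step, the forecaster reasoned that the new oxygen-hydrogen bond should be strong, and that the new pi bond should be weaker than the sigma bond lost. The forecaster judged the secondary carbon-selenium bond to be weak and the selenium product to be stabilised by its electron-poor ring. It concluded that the step should release energy.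

To talk about numbers, we first fix a convention: energies are given in electronic energy at ωB97M-V/def2-TZVP//B3LYP-D3(BJ)/def2-SVP in the gas phase, unless something else is named, and a barrier is counted from the reactant at its lowest located minimum. For this saddle point the calculation gives a 25.4 kcal/mol barrier in electronic energy above the reactant at its lowest located minimum at ωB97M-V/def2-TZVP//B3LYP-D3(BJ)/def2-SVP in the gas phase. The blind forecast of 22.0 kcal/mol for the barrier in electronic energy above the reactant at its lowest located minimum at ωB97M-V/def2-TZVP//B3LYP-D3(BJ)/def2-SVP in the gas phase came out 3.4 kcal/mol too low.

From where else can we count? The path has a starting point of its own, and there the calculation shows a 25.4 kcal/mol barrier in electronic energy above the minimum at the reactant end of the path at ωB97M-V/def2-TZVP//B3LYP-D3(BJ)/def2-SVP in the gas phase.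

Now keep the geometries fixed and vary only the method. The barrier in electronic energy above the reactant at its lowest located minimum in the gas phase, always with the saddle point and the minima on both sides as optimised at B3LYP-D3(BJ)/def2-SVP, comes to 17.1 kcal/mol at B3LYP-D3(BJ)/def2-SVP, 19.1 kcal/mol at B3LYP/6-31G(d), 19.9 kcal/mol at B3LYP-D3(BJ)/def2-TZVP, 22.9 kcal/mol at ωB97X-D/def2-SVP and 25.4 kcal/mol at ωB97M-V/def2-TZVP. Taking the level of the geometries as the reference, in electronic energy in the gas phase, the change from B3LYP-D3(BJ)/def2-SVP to B3LYP/6-31G(d)//B3LYP-D3(BJ)/def2-SVP raises the barrier, counted from the reactant at its lowest located minimum, by 2.0 kcal/mol. Staying with that reference, in electronic energy in the gas phase, the change from B3LYP-D3(BJ)/def2-SVP to B3LYP-D3(BJ)/def2-TZVP//B3LYP-D3(BJ)/def2-SVP raises the barrier, counted from the reactant at its lowest located minimum, by 2.8 kcal/mol. The third comparison is this one: in electronic energy in the gas phase, the change from B3LYP-D3(BJ)/def2-SVP to ωB97X-D/def2-SVP//B3LYP-D3(BJ)/def2-SVP raises the barrier, counted from the reactant at its lowest located minimum, by 5.8 kcal/mol.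

Continuum media come last, and here going from the gas phase to a conductor-like polarizable continuum model of acetonitrile at B3LYP-D3(BJ)/def2-SVP, in electronic energy, raises the barrier, counted from the reactant at its lowest located minimum, by 2.3 kcal/mol, while going from the gas phase to the SMD (solvation model based on density) continuum model of acetonitrile at B3LYP-D3(BJ)/def2-SVP, in electronic energy, raises the barrier, counted from the reactant at its lowest located minimum, by 1.9 kcal/mol. For the other medium, going from the gas phase to a conductor-like polarizable continuum model of toluene at B3LYP-D3(BJ)/def2-SVP, in electronic energy, raises the barrier, counted from the reactant at its lowest located minimum, by 1.2 kcal/mol, while going from the gas phase to the SMD (solvation model based on density) continuum model of toluene at B3LYP-D3(BJ)/def2-SVP, in electronic energy, moves the barrier, counted from the reactant at its lowest located minimum, by 0.7 kcal/mol, which counts as about the same.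

Where does the step lead? The path closes with a reaction energy in electronic energy between the minima at the two ends of the path at ωB97M-V/def2-TZVP//B3LYP-D3(BJ)/def2-SVP in the gas phase that comes to -2.6 kcal/mol. It also has a reaction energy in electronic energy between the minima at the two ends of the path at B3LYP-D3(BJ)/def2-SVP in the gas phase that comes to -5.1 kcal/mol. The two sides show a reaction energy in electronic energy between the separate, relaxed molecules of the two sides at ωB97M-V/def2-TZVP//B3LYP-D3(BJ)/def2-SVP in the gas phase that comes to 4.0 kcal/mol. The blind forecast of -3.0 kcal/mol for the reaction energy in electronic energy between the separate, relaxed molecules of the two sides at ωB97M-V/def2-TZVP//B3LYP-D3(BJ)/def2-SVP in the gas phase came out 7.0 kcal/mol too low.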